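Let us start with what the forecaster could see and what was hidden. It had the two drawn molecules, the list of bonds that change, the level and the medium. It had no energy, no length and no charge from any calculation. Here are the structures on the board: partner A is `[N-:4]=[N+:6]=[CH:1]c1ccccc1`, which bears C1, N4 and N6, and partner B is `C[C:2]1=[CH:9]C(=O)OC1=O`, which bears C2 and C9. The product is `C[C@:2]12C(=O)OC(=O)[C@H:9]1[N:4]=[N:6][C@H:1]2c1ccccc1`. We can read the changes straight off the drawing. C1-C2 forms and N4-C9 forms. C1 carries the phenyl ring and one hydrogen. C2 carries the methyl group and sits next to one carbonyl group of the anhydride ring, while C9 carries a hydrogen and sits next to the other carbonyl group. In the product C2 has four carbon neighbours, and a new ring of five atoms is fused to the anhydride ring.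

Now the reasoning from the structures alone. The forecaster reasoned that the carbon end of the diazo group would be the nucleophilic end, helped by the phenyl ring next to it. It thought that the anhydride would be a strong acceptor because both alkene carbons stand beside carbonyl groups. The forecaster concluded that the carbon end should bond more readily than the terminal nitrogen, so the carbon-carbon contact should be the shorter of the two at the saddle point. It expected the methyl group to stretch that contact somewhat, but it expected the carbon-carbon contact to stay the shorter one all the same. For the barrier, the forecaster argued that a small donor-acceptor gap should keep the climb low for a cycloaddition, and it thought that the methyl group and the lost conjugation of the alkene would add some cost. A low barrier, a strong release of energy and long forming bonds should then mean an early transition state, the forecaster inferred.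

We turn to the calculation, geometry first. In the optimised saddle point the reacting atoms close a ring of five atoms, and it shows a C1-C2 distance of 2.18 Å at the transition state. On that carbon-carbon contact, the forecast of 2.25 Å for C1-C2 was 0.07 Å too long, which counts as a hit. The other new contact comes out with an N4-C9 distance of 2.17 Å. The forecast of 2.55 Å for N4-C9 was 0.38 Å too long. For scale, the far end of the path has a C1-C2 distance of 1.58 Å at the product end of the path and an N4-C9 distance of 1.49 Å.

Next we ask about the frontier orbitals, and here the gap from the HOMO of partner A to the LUMO of partner B at B3LYP-D3(BJ)/def2-SVP, 2.6 eV, is smaller than the gap from the HOMO of partner B to the LUMO of partner A at B3LYP-D3(BJ)/def2-SVP, 6.5 eV. Before we talk about charge and bond orders we fix the convention: charges are IAO charges and bond orders are Wiberg bond orders in the IAO basis, at B3LYP-D3(BJ)/def2-SVP. Counting charge over the whole molecules, partner A has given up 0.21 e of charge at the transition state.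

What does it cost to reach this geometry? One convention for the energies: unless something else is named, an energy here is an electronic energy at ωB97M-V/def2-TZVP on geometries from B3LYP-D3(BJ)/def2-SVP in the gas phase, and a barrier is counted from the separated molecules. Splitting the climb into its parts, the 21.8 kcal/mol of electronic energy to distort partner A, the 11.5 kcal/mol of electronic energy to distort partner B and the electronic interaction energy of -26.8 kcal/mol between them add up to the barrier of 6.5 kcal/mol in electronic energy above the separated molecules at B3LYP-D3(BJ)/def2-SVP in the gas phase. The choice of functional and basis set matters for the height, and we write the whole row on the board: the barrier in electronic energy above the separated molecules in the gas phase, always with the saddle point and the minima on both sides as optimised at B3LYP-D3(BJ)/def2-SVP, comes to 6.5 kcal/mol at B3LYP-D3(BJ)/def2-SVP, 10.1 kcal/mol at B3LYP-D3(BJ)/def2-TZVP, 13.0 kcal/mol at M06-2X/def2-TZVP, 5.8 kcal/mol at PBE0-D3(BJ)/def2-SVP and 10.4 kcal/mol at ωB97M-V/def2-TZVP. The entry we take as our reference is a barrier in electronic energy above the separated molecules at ωB97M-V/def2-TZVP//B3LYP-D3(BJ)/def2-SVP in the gas phase that comes to 10.4 kcal/mol. The blind forecast of 11.0 kcal/mol for the barrier in electronic energy above the separated molecules at ωB97M-V/def2-TZVP//B3LYP-D3(BJ)/def2-SVP in the gas phase was 0.6 kcal/mol too high, which counts as a hit. Beyond the saddle point the calculation finds a reaction energy of -28.4 kcal/mol in electronic energy between the separate, relaxed molecules of the two sides at ωB97M-V/def2-TZVP//B3LYP-D3(BJ)/def2-SVP in the gas phase.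

That leaves the question of where along the way the saddle point sits. For the bond between the carbons, C1-C2 stands at 41% of its change in bond order at the transition state, and for the bond to nitrogen, N4-C9 stands at 36% of its change in bond order. As to the position of the saddle point, the blind forecast that the transition state would be early holds: the transition state is early.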